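`C[CH:9](C)[S:5][S@@:3](c1ccc(Br)cc1)=[O:1]`

A: Start with the drawing. C9 carries two methyl groups and the hydrogen H9, and it is bonded to S5. S5 is bonded to S3, and S3 bears the oxygen O1 and a phenyl ring with bromine para to the sulfur.

B: Write out the step.

A: The step as drawn is `C[CH:9](C)[S:5][S@@:3](c1ccc(Br)cc1)=[O:1]>>C[C:9](C)=[S:5].Brc1ccc([S:3][OH:1])cc1`.

A: The step drawn here, read from left to right, is a syn elimination of a thiosulfinate over five centres, giving a thiocarbonyl compound and a sulfenic acid.

B: Which bonds does that touch?

A: H9-O1 forms. H9-C9 breaks, and S5-S3 breaks. C9-S5 rises to a double bond, and S3-O1 drops to a single bond. At the saddle point, H9, C9, S5, S3 and O1 form a ring of five atoms.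

B: Where was that saddle point found?

A: The saddle point and the minima on both sides were optimised at B3LYP-D3(BJ)/def2-SVP. Every other level we come to is a single point on those geometries.

B: So how high is the barrier, how large is the reaction energy, and how far do those numbers differ from level to level?

A: The setting, unless another is named: electronic energy, B3LYP-D3(BJ)/def2-SVP, the gas phase, with a barrier measured from the reactant at its lowest located minimum. The calculation gives a barrier of 17.2 kcal/mol at B3LYP-D3(BJ)/def2-SVP in the gas phase, in electronic energy, above the reactant at its lowest located minimum. Beside it stands an 11.4 kcal/mol reaction energy at B3LYP-D3(BJ)/def2-SVP in the gas phase, in electronic energy, between the separate, relaxed molecules of the two sides.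

B: Take one functional at a time, and its basis sets in turn. What comes with B3LYP-D3(BJ)/6-31G(d)?

A: On those geometries we find a barrier of 21.5 kcal/mol at B3LYP-D3(BJ)/6-31G(d)//B3LYP-D3(BJ)/def2-SVP in the gas phase, in electronic energy, above the reactant at its lowest located minimum. For the two sides it has a 14.1 kcal/mol reaction energy at B3LYP-D3(BJ)/6-31G(d)//B3LYP-D3(BJ)/def2-SVP in the gas phase, in electronic energy, between the separate, relaxed molecules of the two sides. Going from B3LYP-D3(BJ)/def2-SVP to B3LYP-D3(BJ)/6-31G(d)//B3LYP-D3(BJ)/def2-SVP, in electronic energy in the gas phase, raises the barrier, counted from the reactant at its lowest located minimum, by 4.3 kcal/mol.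

B: And with B3LYP-D3(BJ)/def2-TZVP?

A: Here we find a barrier of 25.5 kcal/mol at B3LYP-D3(BJ)/def2-TZVP//B3LYP-D3(BJ)/def2-SVP in the gas phase, in electronic energy, above the reactant at its lowest located minimum. Next comes an 18.7 kcal/mol reaction energy at B3LYP-D3(BJ)/def2-TZVP//B3LYP-D3(BJ)/def2-SVP in the gas phase, in electronic energy, between the separate, relaxed molecules of the two sides. Going from B3LYP-D3(BJ)/def2-SVP to B3LYP-D3(BJ)/def2-TZVP//B3LYP-D3(BJ)/def2-SVP, in electronic energy in the gas phase, raises the barrier, counted from the reactant at its lowest located minimum, by 8.3 kcal/mol.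

B: Now a second functional, with M06-2X/6-31G(d). What does that level say?

A: On the same geometries it says a barrier of 23.3 kcal/mol at M06-2X/6-31G(d)//B3LYP-D3(BJ)/def2-SVP in the gas phase, in electronic energy, above the reactant at its lowest located minimum. The two sides stand apart by a 9.2 kcal/mol reaction energy at M06-2X/6-31G(d)//B3LYP-D3(BJ)/def2-SVP in the gas phase, in electronic energy, between the separate, relaxed molecules of the two sides. Going from B3LYP-D3(BJ)/def2-SVP to M06-2X/6-31G(d)//B3LYP-D3(BJ)/def2-SVP, in electronic energy in the gas phase, raises the barrier, counted from the reactant at its lowest located minimum, by 6.1 kcal/mol.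

B: The same functional again, as M06-2X/def2-TZVP?

A: On the same geometries we have a barrier of 27.9 kcal/mol at M06-2X/def2-TZVP//B3LYP-D3(BJ)/def2-SVP in the gas phase, in electronic energy, above the reactant at its lowest located minimum. With it goes a 14.6 kcal/mol reaction energy at M06-2X/def2-TZVP//B3LYP-D3(BJ)/def2-SVP in the gas phase, in electronic energy, between the separate, relaxed molecules of the two sides. Going from B3LYP-D3(BJ)/def2-SVP to M06-2X/def2-TZVP//B3LYP-D3(BJ)/def2-SVP, in electronic energy in the gas phase, raises the barrier, counted from the reactant at its lowest located minimum, by 10.7 kcal/mol.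

B: One level remains, ωB97X-D/def2-TZVP. What does it give?

A: On these geometries we have a barrier of 29.9 kcal/mol at ωB97X-D/def2-TZVP//B3LYP-D3(BJ)/def2-SVP in the gas phase, in electronic energy, above the reactant at its lowest located minimum. Beside that stands a 17.0 kcal/mol reaction energy at ωB97X-D/def2-TZVP//B3LYP-D3(BJ)/def2-SVP in the gas phase, in electronic energy, between the separate, relaxed molecules of the two sides. Going from B3LYP-D3(BJ)/def2-SVP to ωB97X-D/def2-TZVP//B3LYP-D3(BJ)/def2-SVP, in electronic energy in the gas phase, raises the barrier, counted from the reactant at its lowest located minimum, by 12.7 kcal/mol.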